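Question: for the fragmentation of `NNOC=O` into `N=O` and `NC=O`, what does a forecast made from the structures alone say about the barrier, the breaking bonds and the position of the transition state, and what does the calculation return on each point?

The forecaster saw the drawn structures, the list of bonds that change, the method and the medium. It saw no energy, no length and no bond order. The labelled reaction is `O=[CH:9][O:8][NH:5][NH2:7]>>[O:8]=[NH:5].O=[CH:9][NH2:7]`. In the reactant the formyl carbon C9 hangs on O8, O8 is bonded to N5, and N5 carries the terminal amino nitrogen N7. To reach the products, N7-C9 forms. C9-O8 breaks and N5-N7 breaks. The reacting atoms N7, C9, O8 and N5 close a ring of four atoms at the transition state.

The forecaster reasoned that the lone pair on N7 would begin to attack C9 and leave that carbon partly tetrahedral. Only then, it thought, would the two breaking bonds stretch appreciably. It expected the bond from carbon to oxygen to be lengthened beyond an ordinary ester bond at the transition state, though not yet severed. The forecaster judged the bond between the two nitrogens to be the weaker one, and it expected that bond to be the more stretched of the two. With the new bond partly made and both old bonds partly stretched, the forecaster concluded that the transition state would be central. For the barrier, the forecaster argued that the cost of the four-centre arrangement would be offset by a good driving force and by the help of the lone pair in the fragmentation.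

Now the calculation, beginning with the geometry of the saddle point. The optimised reactant has a C9-O8 distance of 1.33 Å at the reactant end of the path, and the saddle point shows a C9-O8 distance of 1.96 Å at the transition state. On this length, the forecast of 1.75 Å for C9-O8 is 0.21 Å shorter than the calculated value. The second breaking bond starts from an N5-N7 distance of 1.35 Å at the reactant end of the path and reaches an N5-N7 distance of 1.69 Å at the transition state. The forecast of 1.85 Å for N5-N7 is 0.16 Å longer than the calculated value. The guess that N5-N7 would be the more stretched of the two breaking bonds does not hold: C9-O8 has lengthened more. The new bond shows an N7-C9 distance of 1.59 Å, against an N7-C9 distance of 1.35 Å at the product end of the path.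

How far has each bond come? A convention is needed here: by bond order is meant the Wiberg bond order in the IAO basis, by charge the IAO charge. For the two breaking bonds, the bond order of C9-O8 at the transition state, 0.34, is smaller than that of N5-N7, 0.71. In terms of progress, C9-O8 stands at 73% of its change in bond order at the transition state, while N5-N7 stands at 40% of its change in bond order. For the forming bond, N7-C9 stands at 60% of its change in bond order. Over the whole set, on average the three forming and breaking bonds stand at 58% of their change in bond order. Concerning the place of the saddle point on the path, the blind forecast that the transition state would be central holds: the saddle point is central.

The motion across the saddle point is marked by a single imaginary frequency of 621i cm-1. Within that mode, N5-N7 makes up 67% of the stretching of the three forming and breaking bonds in the imaginary mode, and C9-O8 makes up 24% of the stretching of the three forming and breaking bonds in the imaginary mode.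

What remains is the height of the climb. For the energies, unless something else is named, an energy here is an electronic energy at B3LYP-D3(BJ)/def2-SVP in the gas phase, and a barrier is counted from the minimum at the reactant end of the path. Single points on the same geometries give a 60.6 kcal/mol barrier in electronic energy above the minimum at the reactant end of the path at M06-2X/def2-TZVP//B3LYP-D3(BJ)/def2-SVP in the gas phase. A further functional returns a 58.9 kcal/mol barrier in electronic energy above the minimum at the reactant end of the path at ωB97M-V/def2-TZVP//B3LYP-D3(BJ)/def2-SVP in the gas phase. At the level of the geometries themselves the step has a 59.7 kcal/mol barrier in electronic energy above the minimum at the reactant end of the path at B3LYP-D3(BJ)/def2-SVP in the gas phase. Against this number, the blind forecast of 38.0 kcal/mol for the barrier in electronic energy above the minimum at the reactant end of the path at B3LYP-D3(BJ)/def2-SVP in the gas phase lies 21.7 kcal/mol under the calculated value.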